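A: Here is the step as drawn: `C/[N:4]=[CH:9]/[O:7][C:2](=O)c1ccc(C#N)cc1>>C[N:4]([CH:9]=[O:7])[C:2](=O)c1ccc(C#N)cc1`. C2 is the carbonyl carbon of a benzoyl group, and the ring of that group carries a cyano group para to C2. O7 links C2 to C9. C9 carries one hydrogen and is double-bonded to N4, and N4 carries a methyl group.

B: Which bonds must change to get from the left side to the right?

A: As drawn, one bond forms and one breaks. N4-C2 forms and O7-C2 breaks, so the benzoyl group passes from oxygen to nitrogen. C9-O7 rises to a double bond and C9-N4 drops to a single bond. The nitrogen of the product carries the methyl group, a formyl group and the benzoyl group.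

A: As drawn, from left to right, this step is a Mumm rearrangement.

B: So what is open? How high is the saddle point between these two minima? Does "the barrier" remain one number when the kind of energy changes? And when the level changes?

A: For the numbers, the level is ωB97M-V/def2-TZVP//B3LYP-D3(BJ)/def2-SVP in the gas phase and the energies are given in electronic energy, unless something else is named; a barrier is counted from the reactant at its lowest located minimum. The step has a barrier of 24.1 kcal/mol in electronic energy above the reactant at its lowest located minimum at ωB97M-V/def2-TZVP//B3LYP-D3(BJ)/def2-SVP in the gas phase.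

B: What happens once zero-point energy goes in?

A: The step then has a barrier of 23.2 kcal/mol in electronic energy with zero-point energy above the reactant at its lowest located minimum at ωB97M-V/def2-TZVP//B3LYP-D3(BJ)/def2-SVP in the gas phase.

B: And enthalpy?

A: Enthalpy gives a barrier of 22.9 kcal/mol in enthalpy above the reactant at its lowest located minimum at ωB97M-V/def2-TZVP//B3LYP-D3(BJ)/def2-SVP in the gas phase. Free energy gives a barrier of 23.9 kcal/mol in free energy (harmonic, 1 atm) above the reactant at its lowest located minimum at ωB97M-V/def2-TZVP//B3LYP-D3(BJ)/def2-SVP in the gas phase.

B: That one treats every vibration as harmonic. What does the treatment of low modes after Grimme do?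

A: It gives each vibration an entropy between that of a harmonic oscillator and that of a free rotor, the softer vibrations coming nearer the rotor, while zero-point energy and enthalpy remain harmonic. With it the step has a barrier of 23.6 kcal/mol in free energy (low modes after Grimme, 1 atm) above the reactant at its lowest located minimum at ωB97M-V/def2-TZVP//B3LYP-D3(BJ)/def2-SVP in the gas phase.

B: And the standard state?

A: The molar standard state gives a barrier of 23.9 kcal/mol in free energy (harmonic, 1 M) above the reactant at its lowest located minimum at ωB97M-V/def2-TZVP//B3LYP-D3(BJ)/def2-SVP in the gas phase. Combined with Grimme's low modes, it gives a barrier of 23.6 kcal/mol in free energy (low modes after Grimme, 1 M) above the reactant at its lowest located minimum at ωB97M-V/def2-TZVP//B3LYP-D3(BJ)/def2-SVP in the gas phase.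

B: Now keep the geometries and change the level. What comes out?

A: The barrier in electronic energy above the reactant at its lowest located minimum in the gas phase, always with the saddle point and the minima on both sides as optimised at B3LYP-D3(BJ)/def2-SVP, comes to 22.4 kcal/mol at B3LYP-D3(BJ)/def2-SVP, 26.6 kcal/mol at M06-2X/6-311+G(d,p), 27.5 kcal/mol at M06-2X/6-31G(d), 22.1 kcal/mol at PBE0-D3(BJ)/def2-SVP and 24.1 kcal/mol at ωB97M-V/def2-TZVP.

B: And each one against the level of the geometry itself?

A: Set against B3LYP-D3(BJ)/def2-SVP, M06-2X/6-311+G(d,p)//B3LYP-D3(BJ)/def2-SVP raises the barrier, counted from the reactant at its lowest located minimum, by 4.2 kcal/mol, both in electronic energy in the gas phase. Next, set against B3LYP-D3(BJ)/def2-SVP, M06-2X/6-31G(d)//B3LYP-D3(BJ)/def2-SVP raises the barrier, counted from the reactant at its lowest located minimum, by 5.1 kcal/mol, both in electronic energy in the gas phase. Last, set against B3LYP-D3(BJ)/def2-SVP, PBE0-D3(BJ)/def2-SVP//B3LYP-D3(BJ)/def2-SVP moves the barrier, counted from the reactant at its lowest located minimum, by 0.3 kcal/mol, which counts as about the same, both in electronic energy in the gas phase.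

B: Where does the step lead?

A: The step has a reaction energy of -17.7 kcal/mol in electronic energy between the minima at the two ends of the path at B3LYP-D3(BJ)/def2-SVP in the gas phase. It also has a reaction energy of -15.7 kcal/mol in electronic energy between the minima at the two ends of the path at ωB97M-V/def2-TZVP//B3LYP-D3(BJ)/def2-SVP in the gas phase.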